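How high is the barrier for this step? An answer starts from the drawing of an aryl aldehyde and an iridium hydride complex: `COc1ccc2cc(-c3ccc(OC)c([CH:2]=[O:6])c3)ccc2c1.[IrH+:7]<-1<-2<-3<-4<-5(<-[cH]6[cH]4[cH-]3[cH]2[cH]16)[N:1](CC[NH2:3]5)S(C)(=O)=O>>COc1ccc2cc(-c3ccc(OC)c([CH2:2][OH:6])c3)ccc2c1.[Ir+:7]<-1<-2<-3<-45(<-[cH-]6[cH]4[cH]1[cH]2[cH]63)[N:1](S(=O)(C)=O)CC[NH:3]5`. Behind geometries and energies stands OrbMol v2, which is a neural network potential. Take the metal first, then its partner, then the change. In the starting complex Ir7 holds cyclopentadienyl and a mesylated ethylenediamine. Ir7 also holds H7, and N3 of the chelate holds H3. In the partner, C2 is bonded to O6 and to a benzene ring, which also carries a methoxy group on the neighbouring ring carbon and a methoxynaphthyl group further round. The whole is neutral, as the charges drawn on the metal and on its ring cancel. The change drawn is a transfer of two hydrogens, one from iridium and one from nitrogen, to a carbonyl group. By the drawing, C2-H7 and O6-H3 form, and Ir7-H7 and N3-H3 break. The two molecules make up one complex at the start and at the end.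

The forecaster was given the drawing, the kind of step, the method and a note on the starting form, but no number. The forecaster took the iridium hydride for a soft, fairly hydridic donor, but judged that the bare cyclopentadienyl ring and the mesyl group on N1 left Ir7 less eager to release H7. It reasoned that the same sulfonyl pull, passed through the metal and the chelate, made N3-H3 a good hydrogen-bond donor, and it took the start for a hydrogen-bonded encounter minimum. It therefore pictured an outer-sphere step, concerted but asynchronous, in which the hydride ran ahead and H3 reached O6 late or just after the saddle point. The aldehyde looked unhindered and fairly electrophilic; the methoxy group beside it donated a little and cost some conjugation without blocking the approach, and the distant naphthyl group hardly counted. In the gas phase, it reasoned, the charge separation found support mainly in the growing contact between H3 and O6, perhaps helped by a weak one from the ring hydrogens to the carbonyl, and this led it to a modest barrier. It placed the saddle point early to central, as hydride transfer to an aldehyde seemed roughly thermoneutral, with the forming bond to C2 still long and the bond from Ir7 to H7 stretched only a little.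

Now the calculation. OrbMol v2 approximates ωB97M-V/def2-TZVPD; a small network taught at this level on like steps corrected the electronic energies. Zero-point energy is not part of the electronic energies, while a hydrogen moves in this step. Numbers mean gas-phase electronic energy, measured from the first minimum. The step climbs an 18.5 kcal/mol barrier. Just one starting conformer and arrangement of the partners was followed. On the barrier the forecaster named 10.0 kcal/mol, which is 8.5 kcal/mol too low. The second minimum sits 1.0 kcal/mol above the first, which leaves 17.5 kcal/mol for the reverse step.

The geometry comes next, starting with the departing hydride. Ir7-H7 is 1.59 Å in the reactant form and 1.86 Å at the saddle. For Ir7-H7 at the transition state the guess came to 1.72 Å, 0.14 Å too short. C2-H7 goes from 1.23 Å at the saddle point to 1.09 Å in the product form. The guess for C2-H7 at the saddle, 1.62 Å, was 0.39 Å too long. At the saddle point the hydride lies nearer to carbon than to the metal but still bridges both, and the proton is on the move. The angle Ir7-H7-C2 measures 151° at the saddle point. In the reactant form N3-H3 is 1.02 Å, at the transition state 1.20 Å. O6-H3 is 0.97 Å in the product form. No length is given for O6-H3 at the transition state, where the method is less certain. O6-C2 moves from 1.22 Å in the reactant form to 1.32 Å at the saddle and to 1.41 Å in the product form. Within the chelate, Ir7-N3 comes to 2.08 Å at the saddle point, against 2.13 Å in the reactant form and 1.93 Å in the product form, and Ir7-N1 comes to 2.06 Å at the transition state, against 2.14 Å in the reactant form and 2.01 Å in the product form.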